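`C/[CH:9]=[CH:5]/[CH:6]=[CH:3]/CO.N#C[C:4]#[CH:2]>>C[C@@H:9]1[CH:5]=[CH:6][C@H:3](CO)[CH:2]=[C:4]1C#N`

`CO/[CH:3]=[CH:6]/[CH:5]=[CH:9]/C.N#C[C:4]#[CH:2]>>CO[C@@H:3]1[CH:6]=[CH:5][C@H:9](C)[C:4](C#N)=[CH:2]1`

As drawn, from left to right, either reaction is a Diels-Alder reaction with an alkyne as the dienophile.

Same in both: the alkyne partner and the four-carbon diene unit. The alkyne has a terminal C2 with its hydrogen and a C4 bearing the cyano group. The diene runs C9, C5, C6, C3, with double bonds C9-C5 and C6-C3, the single bond C5-C6 between them, and a methyl group on C9. In both reactions two new bonds form, C9-C4 and C3-C2, and no bond breaks. C9-C5 and C6-C3 each drop to a single bond, C5-C6 rises to a double bond, and the triple bond C4-C2 becomes a double bond. The one change sits on C3, an end of the diene and an atom that takes on a new bond. The hydroxymethyl member has a hydroxymethyl group there, attached through its methylene carbon. The methoxy member has a methoxy group there, attached through its oxygen. Each product is a ring of six carbons, C9, C5, C6, C3, C2, C4, with double bonds at C5-C6 and C4-C2. The cyano group is on C4, next to the methyl-bearing C9, and the varied group is on C3, next to C2. C3 and C9 are stereocentres, each drawn with a defined configuration in both products.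

Both kinds of energy rest on the geometries computed at B3LYP-D3(BJ)/def2-SVP, and the harmonic frequencies are computed there too; the level and the medium stay the same throughout: B3LYP-D3(BJ)/def2-SVP, in the gas phase; the zero of both barriers is the separated molecules; at 1.0 kcal/mol or less a gap counts as too close to call; the free energies are for 298.15 K, each molecule taken as an ideal gas at 1 atm; the free energy, unlike the electronic energy, counts that two separate molecules give up free motion to reach one saddle point.

In electronic energy the barrier is 10.3 kcal/mol for the hydroxymethyl member and 11.8 kcal/mol for the methoxy member: the two lie 1.5 kcal/mol apart, and the hydroxymethyl member has the lower barrier.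

The barriers in free energy are 23.1 kcal/mol for the hydroxymethyl member and 24.4 kcal/mol for the methoxy member; the gap is 1.3 kcal/mol, and the lower barrier is the hydroxymethyl member's.

The hydroxymethyl member's barrier moves by +12.8 kcal/mol from electronic energy to free energy, the methoxy member's by +12.6 kcal/mol; the gap between the two, counted as the methoxy member's barrier less the hydroxymethyl member's, changes from +1.5 kcal/mol to +1.3 kcal/mol, by 0.2 kcal/mol.

Over 67 counted pairs, made of 89 reactions of this class, 12.2 kcal/mol is the median size of a barrier's move and 0.3 kcal/mol that of a gap's; eight of ten gaps move by 0.7 kcal/mol or less; among the 44 pairs with a called gap in electronic energy the order is the same in free energy for 41, the other way round for none and too close to call for 3; this pair is among those counted.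

When a further pair of the class is taken up, the gap in electronic energy stands for the gap in free energy, give or take 0.7 kcal/mol in eight cases of ten; the barriers themselves move at least twice as far: 12.2 kcal/mol in the median against 0.3 kcal/mol; how true the harmonic treatment is lies outside these numbers.

This pair's gap moves by 0.2 kcal/mol, within the allowance of 0.7 kcal/mol; the pair's order holds: the hydroxymethyl member has the lower barrier in electronic energy and in free energy.

How often such an estimate holds was counted on some computed cases of the class; for further cases it may hold less often.

Outside that comparison, on the same geometries, the more reliable ωB97M-V/def2-TZVP gives electronic barriers of 18.3 kcal/mol for the hydroxymethyl member and 18.5 kcal/mol for the methoxy member. By those values the two barriers are too close to rank. In free energy, by the same corrections as above, they become 31.1 kcal/mol for the hydroxymethyl member and 31.1 kcal/mol for the methoxy member, so there the two barriers are too close to rank.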